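`C[C:2]([CH:6]=[CH2:3])=[CH2:1].COC(=O)[CH:8]=[CH2:5]`

Notes to self on six dienes and one partner. Start with what sits where. Every member pairs a diene with methyl acrylate, `[CH2:5]=[CH:8]C(=O)OC`. On that partner C8 carries the ester group and C5 is a bare methylene end. On the diene, C1 and C3 are the two methylene ends, C6 carries one hydrogen, and C2 carries the group that varies. The methyl member is a good one to draw out: `C[C:2]([CH:6]=[CH2:3])=[CH2:1].COC(=O)[CH:8]=[CH2:5]>>COC(=O)[C@@H:8]1[CH2:1][C:2](C)=[CH:6][CH2:3][CH2:5]1`.

Two bonds form, C3-C5 and C1-C8, and the reacting atoms make a ring of six atoms at the transition state. The rest is reshuffling inside the old frame: C6-C2 rises to a double bond, C3-C6 drops to a single bond, C2-C1 drops to a single bond, and C5-C8 drops to a single bond. The drawn product, `COC(=O)[C@H:8]1[CH2:5][CH2:3][CH:6]=[C:2](C)[CH2:1]1`, is a cyclohexene with the ester group on C8 and the varied group on C2.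

So the varied group stands on an atom that takes part in neither new bond. C2 is bonded directly to C1, the end that joins the ester-bearing C8, and to C6. Sorting by the atom that touches C2 gives three sets. Carbon touches C2 in the methyl diene `[CH2:3]=[CH:6][C:2](=[CH2:1])C`, the trifluoromethyl diene `[CH2:3]=[CH:6][C:2](=[CH2:1])C(F)(F)F` and the ethyl diene `[CH2:3]=[CH:6][C:2](=[CH2:1])CC`. Oxygen touches it in the methoxy diene `[CH2:3]=[CH:6][C:2](=[CH2:1])OC`, and that oxygen carries a methyl group. A halogen touches it in the chloro diene `[CH2:3]=[CH:6][C:2](=[CH2:1])Cl` and the fluoro diene `[CH2:3]=[CH:6][C:2](=[CH2:1])F`. Worth keeping apart: in the fluoro member fluorine is bonded to C2 itself, while in the trifluoromethyl member the three fluorines are bonded to a carbon that is bonded to C2.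

What would one guess from these drawings alone? The forecaster reasoned that the ester group would make the acrylate the electron-poor partner. It reasoned that the diene would then supply the electrons. The forecaster expected the barrier to fall as the group on C2 made the diene richer. The methoxy group should be the strongest giver through the lone pair on its oxygen, so methoxy should have the lowest barrier. Ethyl and methyl should be milder givers. The forecaster judged ethyl to be slightly the better of the two, with its barrier just below that of methyl. The two halogen members should come next, above methyl. The forecaster thought that chlorine would cope better than fluorine, and that fluoro would therefore sit above chloro. The trifluoromethyl group should withdraw with nothing given back, and its barrier should be the highest of the six.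

Time for energies: what follows is electronic energy at ωB97M-V/def2-TZVP on geometries from B3LYP-D3(BJ)/def2-SVP in the gas phase wherever nothing else is named, with each barrier counted from the separated molecules.

The barriers next. The blind forecast that the barriers would rise in the order the methoxy member, the ethyl member, the methyl member, the chloro member, the fluoro member and the trifluoromethyl member does not hold: in rising order of the barrier in electronic energy above the separated molecules at ωB97M-V/def2-TZVP//B3LYP-D3(BJ)/def2-SVP in the gas phase: the trifluoromethyl member, 14.5 kcal/mol; the ethyl member, 16.4 kcal/mol, and the chloro member, 17.0 kcal/mol, and the methyl member, 17.1 kcal/mol, about the same; the fluoro member, 18.2 kcal/mol; the methoxy member, 19.5 kcal/mol. That leaves a range of 5.0 kcal/mol between the lowest and the highest value of the barrier in electronic energy above the separated molecules at ωB97M-V/def2-TZVP//B3LYP-D3(BJ)/def2-SVP in the gas phase in the series. Next to it stands a range of 4.8 kcal/mol between the lowest and the highest value of the barrier in electronic energy above the separated molecules at B3LYP-D3(BJ)/def2-SVP in the gas phase in the series.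

What do the saddle points look like? The bond orders are of Wiberg's kind, in the IAO basis, at B3LYP-D3(BJ)/def2-SVP. The transition state is early in all six members.

Start with the two new bonds in the methyl member. C3-C5 at the transition state of the methyl member, 2.11 Å, is shorter than C1-C8, 2.42 Å, and at the transition state of the methyl member, C1-C8 is less advanced than C3-C5. The ethyl group on C2 comes next: C1-C8 at the transition state of the ethyl member, 2.42 Å, is longer than C3-C5, 2.11 Å, and at the transition state of the ethyl member, C1-C8 is less advanced than C3-C5. The third carbon case has 2.17 Å for C3-C5 and 2.39 Å for C1-C8 at the transition state of the trifluoromethyl member. With oxygen on C2 the structure has 2.09 Å for C3-C5 and 2.40 Å for C1-C8 at the transition state of the methoxy member. The halogen set has 2.14 Å for C3-C5 and 2.40 Å for C1-C8 at the transition state of the chloro member, and beside it 2.11 Å for C3-C5 and 2.42 Å for C1-C8 at the transition state of the fluoro member.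

How evenly do the two new bonds change? In the carbon set there are a synchronicity of 0.76 at the transition state of the methyl member, a synchronicity of 0.83 at the transition state of the trifluoromethyl member and a synchronicity of 0.77 at the transition state of the ethyl member. The oxygen and halogen sets bring a synchronicity of 0.78 at the transition state of the methoxy member, a synchronicity of 0.81 at the transition state of the chloro member and a synchronicity of 0.78 at the transition state of the fluoro member.

And how far have the two new bonds come on the way to the product? In the carbon set, the two forming bonds have made 35% of their change in bond order on average at the transition state of the methyl member, and the two forming bonds have made 33% of their change in bond order on average at the transition state of the trifluoromethyl member. The third of that set reads the same way: the two forming bonds have made 35% of their change in bond order on average at the transition state of the ethyl member. For oxygen on C2, the two forming bonds have made 36% of their change in bond order on average at the transition state of the methoxy member. For the halogens, the two forming bonds have made 34% of their change in bond order on average at the transition state of the chloro member, and the two forming bonds have made 35% of their change in bond order on average at the transition state of the fluoro member.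

Last quantity: the energy of the whole step, from the two separate molecules to the ring. Start with carbon on C2, where the calculation has a reaction energy of -46.8 kcal/mol in electronic energy between the separate, relaxed molecules of the two sides at ωB97M-V/def2-TZVP//B3LYP-D3(BJ)/def2-SVP in the gas phase for the methyl member. Beside it stands a reaction energy of -47.2 kcal/mol in electronic energy between the separate, relaxed molecules of the two sides at ωB97M-V/def2-TZVP//B3LYP-D3(BJ)/def2-SVP in the gas phase for the ethyl member. The third carbon case comes to a reaction energy of -50.5 kcal/mol in electronic energy between the separate, relaxed molecules of the two sides at ωB97M-V/def2-TZVP//B3LYP-D3(BJ)/def2-SVP in the gas phase for the trifluoromethyl member. Oxygen on C2 brings a reaction energy of -46.6 kcal/mol in electronic energy between the separate, relaxed molecules of the two sides at ωB97M-V/def2-TZVP//B3LYP-D3(BJ)/def2-SVP in the gas phase for the methoxy member. Halogen on C2 brings a reaction energy of -46.8 kcal/mol in electronic energy between the separate, relaxed molecules of the two sides at ωB97M-V/def2-TZVP//B3LYP-D3(BJ)/def2-SVP in the gas phase for the fluoro member. The other halogen has a reaction energy of -48.0 kcal/mol in electronic energy between the separate, relaxed molecules of the two sides at ωB97M-V/def2-TZVP//B3LYP-D3(BJ)/def2-SVP in the gas phase for the chloro member.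

Does the reaction energy go along with the barrier here?

Among the six members, in every pair that differs in both, the lower barrier in electronic energy above the separated molecules at ωB97M-V/def2-TZVP//B3LYP-D3(BJ)/def2-SVP in the gas phase goes with the lower reaction energy between the separate, relaxed molecules of the two sides; in five further pairs the barrier differs though the reaction energy does not.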